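In `C[c:8]1nc[cH:4][n:2][n:7]1.CS[C:1]#[C:6]C>>CS[c:1]1[c:8](C)nc[cH:4][c:6]1C.[N:2]#[N:7]` the bonds to make are C8-C1 and C4-C6, and the bonds to break are C8-N7 and N2-C4. The step drawn here, read from left to right, is a Diels-Alder reaction of a triazine or pyridazine with an alkyne in which dinitrogen leaves in the same kinetic step. From the saddle point the path followed at this level leads down to the aromatic ring and dinitrogen and passes the bicyclic adduct's geometry without stopping at a minimum. The triazine `C[c:8]1nc[cH:4][n:2][n:7]1` is a six-membered ring of three carbons and three nitrogens, with N2 and N7 bonded to each other. C8 lies between N7 and the third ring nitrogen and carries a methyl group. C4 is bonded to N2 and carries a hydrogen. The alkyne `C[C:6]#[C:1]SC` has its triple bond between C1 and C6. C1 carries a methylthio group, attached through sulfur, and C6 carries a methyl group. The new bond C8-C1 joins the sulfur-bearing alkyne carbon to the methyl-bearing ring carbon, and the new bond C4-C6 joins the methyl-bearing alkyne carbon to the ring carbon that bears hydrogen. Dinitrogen, `[N:2]#[N:7]`, takes N2 and N7 away. The product `CS[c:1]1[c:6](C)[cH:4]cn[c:8]1C` has a new six-membered ring of five carbons and one nitrogen, in which C1 and C6 now stand between C8 and C4. Measured from the separated molecules, the two barriers share one level, B3LYP-D3(BJ)/def2-SVP, which also gave geometries and harmonic frequencies; each gas counts as ideal, 1 atm, 298.15 K; in this class two molecules meet at the saddle point. The Gibbs free energy of activation is the electronic barrier plus the changes in zero-point energy and thermal enthalpy, plus the entropy term, which is minus the temperature times the change in entropy. In electronic energy the barrier is 20.2 kcal/mol, in free energy 35.6 kcal/mol: this step's correction comes to +15.4 kcal/mol. Taken alone the entropy term amounts to +15.1 kcal/mol; joining two freely moving molecules into one unit at the saddle point trades translation and rotation for vibration. The class is counted over 40 steps: their median correction is +13.8 kcal/mol, and four in five of them fall between +12.2 kcal/mol and +14.7 kcal/mol; the step told here lies over that range. On a further step of the class add 13.8 kcal/mol to the electronic barrier and keep a margin of 1.6 kcal/mol: that held in at least four of five counted steps. For this step the sum is 34.0 kcal/mol, the computed barrier 35.6 kcal/mol: a gap of 1.6 kcal/mol, inside the margin; the margin is the longer of that range's two sides from the median, so a step beyond the end nearer the median can still lie inside it.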